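`C=[CH:3][C:1](=O)/[N:2]=[C:9](\C)O`

Which bonds at C1, C3 and C9 have to be made and broken in `C=[CH:3][C:1](=O)/[N:2]=[C:9](\C)O>>C=[CH:3][C:9](C)(O)[N:2]=[C:1]=O`? The steps classed with this one are steps that start from one molecule, taken from two public data sets and computed anew; they share one pattern of bonds with it: a carbon-carbon bond forms, a carbon-carbon bond breaks, a carbon-nitrogen single bond becomes a double bond and a carbon-nitrogen double bond becomes a single bond. Of a structure only the changing bonds, and which of them have an atom in common, decide on membership; 10 non-hydrogen atoms is the largest member's size.

What is the reactant? It is an open chain of eight non-hydrogen atoms, with no ring as drawn. It is an imidic acid with an acryloyl group on its nitrogen.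

What sits at the reacting atoms? C3 is the inner carbon of the vinyl group, and it is bonded to the carbonyl carbon C1. Besides C3, C1 bears a doubly bonded oxygen and a single bond to N2. N2 has a double bond to C9, and C9 carries a methyl group and a hydroxyl group.

Which bonds change? C9-C3 forms and C1-C3 breaks. C1 and C9 are both bonded to N2, and C3 is the atom they exchange. C1-N2 rises to a double bond, and C9-N2 drops to a single bond. At the saddle point the reacting atoms C3, C1, N2 and C9 form a ring of four atoms.

What is new in the product? It is an isocyanate: C1 now bears two double bonds, one to N2 and one to its oxygen. C9 now bears four single bonds, to C3, to the methyl group, to the hydroxyl group and to N2.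

In this class one molecule passes through the saddle point; level, geometries and harmonic frequencies: B3LYP-D3(BJ)/def2-SVP; an ideal gas, 298.15 K, 1 atm; barriers count from the minimum at the reactant end of the path. A free energy of activation holds more than the electronic barrier: the changes in zero-point energy and thermal enthalpy, and the entropy change times minus the temperature. A correction of -1.1 kcal/mol leads from this step's barrier of 67.7 kcal/mol in electronic energy to 66.6 kcal/mol in free energy. Over 139 counted steps of the class: a median correction of -2.2 kcal/mol, -4.0 kcal/mol to -0.6 kcal/mol for four in five; this step's correction lies inside that range. The rule to carry over: electronic barrier less 2.2 kcal/mol gives the barrier in free energy, within 1.8 kcal/mol for at least four in five counted steps. On this step the rule predicts 65.5 kcal/mol, the calculation finds 66.6 kcal/mol, 1.1 kcal/mol away, inside the margin.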